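`CC(=O)/[CH:4]=[N+:3](/C)[O-:2].CCO[C:1]#[CH:6]>>CCO[C:1]1=[CH:6][O:2][N:3](C)[C@@H:4]1C(C)=O`

`CC/[CH:4]=[N+:3](/C)[O-:2].CCO[C:1]#[CH:6]>>CCO[C:1]1=[CH:6][O:2][N:3](C)[C@H:4]1CC`

As drawn, from left to right, either reaction is a 1,3-dipolar cycloaddition of a nitrone to an alkyne.

A single change separates the two structures: the group on C4, an acetyl group in the acetyl member and an ethyl group in the ethyl member. The acetyl group joins C4 through its carbonyl carbon, the ethyl group through its methylene carbon. C4 is the carbon of the nitrone's C4-N3 double bond, so the changed group sits directly on a reacting atom, one that gains a bond. In either nitrone, N3 carries a methyl group and a formal positive charge, and its oxygen, O2, carries a formal negative charge. The partner is the same alkyne in both members: C1 and C6 share a triple bond, C1 bears an ethoxy group, and C6 bears a hydrogen. In both reactions two bonds form, C4-C1 and O2-C6, and no bond breaks outright: C4-N3 drops to a single bond, and C1-C6 drops to a double bond. The product of each member is a neutral five-membered ring of O2, N3, C4, C1 and C6. In it, the ethoxy group stays on C1, the methyl group stays on N3, and C4, now a saturated ring carbon, bears one hydrogen beside the changed group.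

Both levels use one set of geometries, optimised at B3LYP-D3(BJ)/def2-SVP; at 1.0 kcal/mol or less a gap counts as too close to call; every barrier below is an electronic energy in the gas phase; the zero of both barriers is the separated molecules.

At B3LYP-D3(BJ)/def2-SVP the barrier is 9.5 kcal/mol for the acetyl member and 9.9 kcal/mol for the ethyl member; with 0.4 kcal/mol between the two, the barriers are too close to call.

The acetyl member's barrier stands at 13.5 kcal/mol and the ethyl member's at 14.8 kcal/mol at ωB97M-V/def2-TZVP: the two lie 1.3 kcal/mol apart, and the acetyl member has the lower barrier.

The change from B3LYP-D3(BJ)/def2-SVP to ωB97M-V/def2-TZVP moves the acetyl member's barrier by +4.0 kcal/mol and the ethyl member's by +4.9 kcal/mol: the gap (the ethyl member's barrier less the acetyl member's) goes from +0.4 kcal/mol to +1.3 kcal/mol and so moves by 0.9 kcal/mol.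

With 326 pairs of 329 reactions of this class counted, a single barrier moves by a median of 4.8 kcal/mol, the gap of a pair by a median of 0.5 kcal/mol, signs left aside; eight of ten gaps stay within 0.9 kcal/mol; among the 221 pairs with a called gap at B3LYP-D3(BJ)/def2-SVP the order is the same at ωB97M-V/def2-TZVP for 181, the other way round for 1 and too close to call for 39; this pair is one of those counted.

Should a further pair of this class come up, the gap at B3LYP-D3(BJ)/def2-SVP carries over to ωB97M-V/def2-TZVP as it is, within 0.9 kcal/mol in eight cases of ten; a single barrier is another matter: its median move, 4.8 kcal/mol, is at least twice the gap's, 0.5 kcal/mol; what is counted is what the change of level does to a pair's gap, not the error of either level.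

Worked on this pair: a move of 0.9 kcal/mol, within the allowance of 0.9 kcal/mol; too close to call at B3LYP-D3(BJ)/def2-SVP, the pair's order is called at ωB97M-V/def2-TZVP: the acetyl member has the lower barrier.

How often such an estimate holds was counted on some computed cases of the class; for further cases it may hold less often.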